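`FC(F)[C:3]#[N+:8][S-:1].CC(C)(C)[C:4]#[CH:7]`

Two new bonds form, C3-C7 and S1-C4, and no bond is broken outright: C3-N8 and C7-C4, each drawn as a triple bond in the reactants, give up their triple character and remain in the product as ring bonds. The whole change is `FC(F)[C:3]#[N+:8][S-:1].CC(C)(C)[C:4]#[CH:7]>>CC(C)(C)[c:4]1[s:1][n:8][c:3](C(F)F)[cH:7]1`. One reactant is `FC(F)C#[N+][S-]`, with the labels `FC(F)[C:3]#[N+:8][S-:1]`. It holds a row of three reacting atoms: carbon C3 is triple-bonded to nitrogen N8, and N8 is singly bonded to sulfur S1. The drawn formal charges are plus on N8 and minus on S1, so the molecule is neutral overall. C3 carries a difluoromethyl group, whose carbon holds two fluorine atoms and one hydrogen. The other reactant is `C#CC(C)(C)C`, with the labels `CC(C)(C)[C:4]#[CH:7]`. Its two reacting atoms are the carbons C4 and C7. C7 is the terminal carbon and carries one hydrogen, while C4 carries a tert-butyl group, a central carbon with three methyl groups. Both reactants are open chains, and neither contains a ring as drawn. The product is `CC(C)(C)c1cc(C(F)F)ns1`, with the labels `CC(C)(C)[c:4]1[s:1][n:8][c:3](C(F)F)[cH:7]1`. It is an isothiazole, a five-membered ring of one sulfur, one nitrogen and three carbon atoms. Around the ring the atoms run S1, N8, C3, C7, C4 and back to S1. Sulfur and nitrogen stay joined to each other, as they are in the starting molecule. The tert-butyl group stays on C4, which is now the ring neighbour of S1. The difluoromethyl group stays on C3, which is the ring neighbour of N8. C7 stands between the two substituted carbons and keeps its hydrogen, the one hydrogen on the ring. The product carries no formal charges.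

This reaction's class has a card, which rests on 41 reactions of our own computing; each is, as drawn, a 1,3-dipolar cycloaddition of a nitrile sulfide to an alkyne, and has a path that joins its two ends; all of them are computed here along the path that bonds the substituted carbon of the alkyne to the sulfur end of the dipole, and pair a nitrile sulfide with a terminal alkyne. The level is ωB97M-V/def2-TZVP//B3LYP-D3(BJ)/def2-SVP in the gas phase, the energies are electronic, and a barrier counts from the separated molecules. On the card the middle eight tenths of the barriers run from 5.6 kcal/mol to 11.5 kcal/mol, around a median of 8.4 kcal/mol. The card's test on itself: each member is left out in turn and given the median of the others; the mean absolute error is 1.9 kcal/mol, and 44% of the estimates lie within two kcal/mol. For this reaction the estimate, the median of the other members, is 8.5 kcal/mol. Its calculated barrier is 7.5 kcal/mol. This barrier lies inside the span in which eight of ten of the card's barriers lie. At 1.0 kcal/mol too high, the estimate's miss is smaller than the card's mean error of 1.9 kcal/mol. At the saddle point, for C3-C7 the card's middle eight tenths run from 2.16 Å to 2.36 Å, the card's estimate is 2.24 Å, the calculated length 2.16 Å; for S1-C4 the card's middle eight tenths run from 2.71 Å to 3.32 Å, the card's estimate is 2.84 Å, the calculated length 3.32 Å. Judged by how far the bond changes have come, the transition state is early.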